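The bonds to be made and broken stand in `O=[S@:1](c1ccccc1)[O:5][CH2:3][C:7]#[C:6]c1c(F)c(F)c(F)c(F)c1F>>O=[S:1](c1ccccc1)(=[O:5])[C:6](c1c(F)c(F)c(F)c(F)c1F)=[C:7]=[CH2:3]`: C6-S1 forms and C3-O5 breaks. As drawn, from left to right, this step is a [2,3] rearrangement of a propargyl sulfinate to an allenyl sulfone. The reactant is an ester of a sulfinic acid, and its sulfur is drawn with a defined configuration. S1 carries a phenyl ring, one oxygen doubly bonded to it, and O5. O5 is the single link from sulfur to the carbon chain: it is joined to the methylene carbon C3, which is joined in turn to C7. C7 and C6 are the two carbons of the alkyne. C6 carries a pentafluorophenyl ring, and C7 bears nothing beyond C3 and C6. The new bond, C6-S1, joins sulfur to the alkyne carbon that bears the fluorinated ring, and the loss of C3-O5 detaches the oxygen from the methylene carbon. At the saddle point the reacting atoms form a ring of five atoms. In the product, S1 is a sulfone sulfur bearing two doubly bonded oxygens, the phenyl ring and C6. O5-S1 rises to a double bond, C7-C3 rises to a double bond, and C6-C7, triple in the reactant, is drawn double. C7 is now the middle carbon of an allene whose ends are C6, bearing the sulfonyl group and the fluorinated ring, and C3, a terminal methylene. Gas phase, electronic energies, barriers from the reactant at its lowest located minimum; the geometries come from B3LYP-D3(BJ)/def2-SVP. This step's barrier reads 30.2 kcal/mol at M06-2X/def2-TZVP and 26.0 kcal/mol at ωB97M-V/def2-TZVP, a move by -4.2 kcal/mol. In its class the 85 steps computed alike have a median move of -2.7 kcal/mol; between -3.8 kcal/mol and -1.9 kcal/mol fall eight of ten moves: this step lies under the lower end of that span. The class's median added to the barrier at M06-2X/def2-TZVP estimates the barrier at ωB97M-V/def2-TZVP for a next step computed alike, 1.1 kcal/mol being the allowance: eight of ten or more of the steps counted came within the allowance. If nothing is added, this step's barrier at M06-2X/def2-TZVP is 4.2 kcal/mol off the one at ωB97M-V/def2-TZVP; the sum comes to 27.5 kcal/mol with the median, 1.5 kcal/mol away: outside the allowance. This step belongs to the 85 steps counted.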